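`[Pd+:4]([c:6]1cccc(OC[C@H]2CCN(c3nc(cc(n3)C)C(O)=O)C2)c1C(F)(F)F)(<-[P:2](C(C)(C)C)(C)C(C)(C)C)<-[OH:1][B-:5](O)([c:3]1sccc1)O`

The bonds at issue are Pd4-C3 and C3-B5, in this step: `[Pd+:4]([c:6]1cccc(OC[C@H]2CCN(c3nc(cc(n3)C)C(O)=O)C2)c1C(F)(F)F)(<-[P:2](C(C)(C)C)(C)C(C)(C)C)<-[OH:1][B-:5](O)([c:3]1sccc1)O>>[Pd:4]([c:3]1cccs1)([c:6]1c(C(F)(F)F)c(ccc1)OC[C@H]1CCN(C1)c1nc(cc(n1)C(=O)O)C)(<-[P:2](C(C)(C)C)(C(C)(C)C)C)<-[OH:1][B:5](O)O` The bond Pd4-C3 is completed, and C3-B5 is lost. What happens here is the transmetalation of an aryl boronate to palladium. At the outset Pd4 carries the aryl carbon C6, the phosphorus P2 and the oxygen O1 of a boronate. P2 belongs to di-tert-butylmethylphosphine. The aryl ring bears a trifluoromethyl group beside C6 and, one position on, an ether chain running to a pyrrolidine ring, whose nitrogen sits on a pyrimidine ring with a methyl group and a carboxylic acid. B5 holds O1, two hydroxyl groups and a thienyl ring through C3. At the start C3 is bound to B5 and already reaches the fourth site on Pd4. The source of both geometries and energies is the neural network potential OrbMol v2.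

The forecaster, given only the drawing, took the start for an ion pair held within one molecule, a cationic palladium centre bound through O1 to an anionic boronate, with C3 already touching Pd4 opposite P2 and much of the reorganisation paid for. Thienyl seemed a good migrating group, weakly held by anionic boron, and the forecaster therefore looked for a small barrier, its main cost the stretching of C3-B5 while C3 pivoted toward Pd4. The strongly donating P2 was thought to oppose this somewhat, and the tert-butyl groups and the ortho trifluoromethyl group to add a little strain. A strongly downhill step suggested an early to middling saddle point, with C3-B5 only partly stretched and Pd4-C3 partway to its final length. In the gas phase, the collapse of the internal charge separation into a neutral diorganopalladium complex and neutral boric acid promised a large gain. Part of that gain was judged lost, as the boric acid stayed only weakly held through O1 opposite the strongly donating aryl C6, and hydrogen bonding was thought to recover a little.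

The potential stands in for ωB97M-V/def2-TZVPD. The account of the calculation begins with the geometry. At the top the four atoms on Pd4 pair off, C3 across from P2 and O1 across from C6. At the top Pd4-C3 measures 2.14 Å; it is 2.36 Å at the outset and 2.03 Å at the finish. On the forming bond at the saddle point the forecaster offered 2.22 Å, which is 0.08 Å too long. At the outset C3-B5 is 1.65 Å, at the top 1.98 Å. The guess for the breaking bond at the saddle point, 1.85 Å, ended up 0.13 Å too short. The remaining contacts on the metal complete the picture. At the top Pd4-P2 reads 2.33 Å; it is 2.29 Å at the outset and 2.39 Å at the finish. Pd4-O1 runs from 2.13 Å at the outset to 2.15 Å at the top. Pd4-C6 moves from 1.99 Å through 1.99 Å at the top to 1.98 Å. At the outset the angle C3-Pd4-O1 is 66°, at the top 78°, at the finish 89°. At the finish Pd4 carries thienyl through C3 and the aryl group through C6, along with P2, and O1 links the metal to neutral boric acid.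

The scale is gas-phase electronic energy, from the first minimum. The path passes through a climb of 8.6 kcal/mol to the saddle point. The path was traced from one initial conformer. For the barrier the forecast was 7.0 kcal/mol, 1.6 kcal/mol too low. The second minimum sits 6.5 kcal/mol below the first. The profile also carries a barrier of 15.1 kcal/mol for the way back. The guess for the end minus the start, -20.0 kcal/mol, ended up 13.5 kcal/mol too low. No further arrangement of the groups round palladium was computed.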